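A forecaster of this step could see the two drawn structures, the list of bonds that change, and the question asked; it could see no computed length, bond order or energy. The reactant is `C1[C@@H]2N=[CH:7][O:4][CH2:9][C@H]12`, a six-membered ring joined to a three-membered ring. The product is `C1[C@H](N=[CH2:7])[C@@H]1[CH:9]=[O:4]`, a single molecule that keeps the three-membered ring and carries an aldehyde group and an imine group. Between the two pictures C9-H9 breaks, O4-C7 breaks and C7-H9 forms. In the drawn structures C9-O4 rises to a double bond. The four reacting atoms H9, C9, O4 and C7 make up a ring of four atoms at the transition state.

The forecaster pictured a cyclic fragmentation with no ionic intermediate, and it expected one transition state with both bond changes in progress. It reasoned that opening the six-membered ring should ease the reactant and should bring the barrier down somewhat. The forecaster judged that nothing attached to C7 or O4 would loosen the carbon-oxygen bond. It expected a barrier that would be demanding without being extreme. The forecaster thought that the new carbonyl bond would about balance the lost carbon-oxygen single bond, so it expected the two sides to lie near each other in energy. The forecaster concluded that the transition state should be central. It expected H9 to stand roughly between C9 and C7, and it expected O4-C7 to be stretched while keeping part of its bonding.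

The data set of Grambow, Pattanaik and Green reports no path followed down from this saddle point; it checked that the motion of the imaginary mode fits the bonds that change. The saddle point and the energies at B97-D3/def2-mSVP are the set's: electronic energies in the gas phase, each side as the set optimised it. Ours, at B3LYP-D3(BJ)/def2-SVP on the set's geometries, are the bond orders (Wiberg, IAO basis), the IAO charges and any energy named at that level.

For the geometry, the calculation gives C9-H9 at 1.10 Å in the reactant and O4-C7 at 1.37 Å. The saddle point shows C7-H9 at 1.50 Å and C9-H9 at 1.30 Å and O4-C7 at 2.01 Å at the transition state. The hydrogen then has C7-H9 at 1.10 Å in the product. The bond orders describe the same four-membered arrangement: the calculation gives C7-H9 with a bond order of 0.30 at the transition state, C9-H9 with a bond order of 0.53 and O4-C7 with a bond order of 0.33. The carbonyl in the making appears as C9-O4 with a bond order of 1.23. On how far each breaking bond has come: C9-H9 has made 44% of its change in bond order, and O4-C7 has made 70% of its change in bond order. For the forming bond, C7-H9 has made 32% of its change in bond order. On the whole set of changes: on average the three forming and breaking bonds stand at 49% of their change in bond order. The charges at oxygen are, by the calculation, O4 with a charge of -0.35 e in the reactant and O4 with a charge of -0.56 e at the transition state.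

The energies come next. The calculation gives a barrier above the reactant that comes to 82.7 kcal/mol. Between the two sides it gives a reaction energy that comes to 10.8 kcal/mol. At this level the calculation finds the step more uphill than the near balance that was forecast. For the back reaction it gives a reverse barrier of 71.9 kcal/mol above the product.

On the position of the saddle point: the blind forecast that the transition state would be central holds: the saddle point is central. On the breaking bond to hydrogen: the blind forecast of 1.38 Å for C9-H9 at the transition state came out 0.08 Å too long, which counts as a hit. On the breaking bond to oxygen: the forecast of 1.95 Å for O4-C7 came out 0.06 Å too short, which counts as a hit. On the energy: the blind forecast of 42.0 kcal/mol for the barrier came out 40.7 kcal/mol too low.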